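The forecaster's first thought concerned the step `c1c(ccc(c1)NC(=O)Nc1ncc(Cc2c(c3c(oc2=O)c[c:1]([O-:7])c(c3)C(C)(C)C)C)cc1)F.[CH3:8][Cl:9]>>c1c2c(c(C)c(c(o2)=O)Cc2ccc(nc2)NC(Nc2ccc(cc2)F)=O)cc(C(C)(C)C)[c:1]1[O:7][CH3:8].[Cl-:9]`. What happens here is a halide displacement at carbon by an aryloxide. The substrate carries a formal negative charge on O7, and O7 stands on the ring carbon C1 of a benzene ring fused to a lactone ring. A tert-butyl group stands on the ring carbon next to C1. A methylene group links the lactone ring to a pyridine ring, and that pyridine ring bears a urea that ends in a fluorophenyl ring. In the chloromethane, C8 carries three hydrogens and Cl9. As drawn, O7-C8 forms and C8-Cl9 breaks.

The forecaster pictured a backside attack of O7 on C8, with chloride leaving and the methyl group inverting through a nearly linear arrangement of the three atoms. The forecaster reasoned that this oxide was a poor nucleophile. It reasoned that the charge on O7 was spread into the benzene ring and on through the lactone carbonyl. The forecaster thought the large polarisable framework would stabilise the anion further. O7 should therefore be much less reactive than a small alkoxide. The forecaster expected the attraction between the ion and the chloromethane to give a delocalised oxide little help. The forecaster argued that joining two molecules into one would add a free-energy cost to the electronic energy of the saddle point. From these considerations it inferred its value for the barrier. The forecaster judged that the weak nucleophile would keep the transition state fairly central. It expected C8-Cl9 to be stretched at the transition state, and it expected O7-C8 to stand beyond its final length.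

The energies come next, and for them barriers count from the separate molecules, in gas-phase free energy (298 K, 1 atm, low modes after Grimme), unless said otherwise. OrbMol v2 (a neural network potential) yielded both geometries and energies. The calculation shows a barrier of 23.3 kcal/mol. The blind guess of 20.0 kcal/mol for the barrier turned out 3.3 kcal/mol too low. For the step as a whole, the computed figure is a reaction energy of 12.1 kcal/mol between the separated, relaxed molecules of both sides. One starting conformer lies behind the barrier.

The electronic picture of the saddle point can be described before its lengths. GFN2-xTB gave both the charges and the Wiberg bond orders. The transition state has O7-C8 with a bond order of 0.43 at the saddle and C8-Cl9 with a bond order of 0.45, beside C1-O7 with a bond order of 1.34. As for the two partners, the substrate has given up charge at the transition state, and the chloromethane has taken up charge at the saddle point.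

The lengths remain, and the breaking bond is taken up here. The chloromethane on the reactant side has C8-Cl9 of length 1.80 Å at the path's reactant end. The optimised transition state has C8-Cl9 at 2.30 Å at the saddle point. The guess of 2.13 Å for C8-Cl9 lay 0.17 Å too short. The forming bond is the remaining item. The product has an O7-C8 length of 1.45 Å at the path's product end, and the saddle point has an O7-C8 separation of 1.93 Å at the transition state. The forecast of 1.96 Å for O7-C8 lay 0.03 Å too long. The potential was trained to match ωB97M-V with def2-TZVPD. In a polar solvent, which stabilises the halide ion, such an alkylation as a rule runs downhill; the uphill reaction energy holds for the gas phase.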